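Start at the reactant end, with nothing joined yet and every bond as drawn. The step on the page is `C[c:8]1[n:2][n:9][cH:1][n:5][n:7]1.CC(C)/[CH:11]=[CH:4]/C>>CC(C)[C@@H:11]1[C@@H:1]2[N:9]=[N:2][C@@:8](C)([N:7]=[N:5]2)[C@H:4]1C`. As drawn, from left to right, this step is a Diels-Alder reaction of an azine with an alkene.

Take the ring as a chemist reads it off the page. It has six atoms, four nitrogens and two carbons. C8 carries a methyl group and C1 carries a hydrogen. Going round from C8 one meets N2, N9, then C1, then N5, N7, and so back to C8: C8 and C1 stand opposite each other, with two nitrogens on either side. The alkene is a short chain. C11 carries an isopropyl group, C4 carries a methyl group, and the double bond between them is drawn trans.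

Two bonds form: C8-C4 and C1-C11. That carries the two alkene carbons across the ring, from one ring carbon to the other. In the drawn product C8 and C1 are bridgeheads, joined by three bridges of two atoms each: N2-N9, N7-N5 and C4-C11. C4-C11 drops to a single bond. N2-N9 rises to a double bond, and N7-N5 rises to a double bond. C8-N7, C8-N2, N5-C1 and N9-C1 drop to single bonds. The product keeps every atom of both molecules.

For a working chemist the open matters are plain: what the step costs in energy, and where on the way the top sits. In what comes, energies are given in electronic energy at B3LYP-D3(BJ)/def2-SVP in the gas phase, unless something else is named, and a barrier is counted from the complex of the two partners. Also, by bond order is meant the Wiberg bond order in the IAO basis.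

To follow the path, keep an eye on two pairs of atoms, C8 with C4 and C1 with C11. In the calculation, at 2% of the stretch of the path in which the bonds change the electronic energy at B3LYP-D3(BJ)/def2-SVP in the gas phase is 6.9 kcal/mol above the complex of the two partners, with C8-C4 at 2.72 Å (bond order 0.05), C1-C11 at 2.66 Å (0.06).

How high does the path go? The computed climb comes out as a 17.4 kcal/mol barrier in electronic energy above the complex of the two partners at B3LYP-D3(BJ)/def2-SVP in the gas phase. Beside it stands a 19.2 kcal/mol barrier in electronic energy above the complex of the two partners at ωB97M-V/def2-TZVP//B3LYP-D3(BJ)/def2-SVP in the gas phase. The path has a single stage.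

How far have the two forming bonds come at the transition state? The two forming bonds have made 40% of their change in bond order at the transition state, on average: by that measure (under 40% early, over 60% late) it is central; where it lies on the way, in per cent of the stretch, is another measure.

Where does the transition state lie? The transition state lies at 56% of the stretch of the path in which the bonds change.

The bonds to read there are C8-C4 and C1-C11: at 56% of the stretch of the path in which the bonds change the electronic energy at B3LYP-D3(BJ)/def2-SVP in the gas phase is 17.4 kcal/mol above the complex of the two partners, with C8-C4 at 2.19 Å (bond order 0.36), C1-C11 at 2.12 Å (0.39).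

At 56% of that stretch the path is not yet at its end: the energy there lies 31.9 kcal/mol above the minimum at the product end of the path. The calculation gives a reaction energy of -14.5 kcal/mol in electronic energy between the minima at the two ends of the path at B3LYP-D3(BJ)/def2-SVP in the gas phase. On the same geometries the more reliable ωB97M-V/def2-TZVP gives this step a reaction energy of -20.9 kcal/mol.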